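`N#CC[C:4](=[O:10])[CH:7]=[C:8]=[O:3].C[CH:2]=[O:1]`

The question is what each molecule of this step is, and which bonds between which labelled atoms are new or gone. At the reacting atoms stand a cyanomethyl group on C4 and a methyl group on C2, as the drawing shows: `N#CC[C:4](=[O:10])[CH:7]=[C:8]=[O:3].C[CH:2]=[O:1]>>C[C@H:2]1[O:10][C:4](CC#N)=[CH:7][C:8](=[O:3])[O:1]1`. As drawn, from left to right, this step is a [4+2] cycloaddition of an alpha-oxoketene with a carbonyl compound to a 1,3-dioxin-4-one.

On the left, `N#CC[C:4](=[O:10])[CH:7]=[C:8]=[O:3]` is a ketene whose C8 is double-bonded to both C7 and O3; C7 carries one hydrogen and is joined to the ketone carbon C4, which is double-bonded to O10 and bears the cyanomethyl group. Its partner `C[CH:2]=[O:1]` is acetaldehyde: C2 is double-bonded to O1 and bears the methyl group and one hydrogen. On the right stands `C[C@@H:2]1[O:1][C:8](=[O:3])[CH:7]=[C:4](CC#N)[O:10]1`, a single molecule with a six-membered ring that contains two oxygen atoms. Two bonds form, O10-C2 and C8-O1. No bond breaks as drawn. O10-C4 drops to a single bond, C7-C8 drops to a single bond and C2-O1 drops to a single bond, while C4-C7 rises to a double bond. In the product C2 bears both ring oxygens, O1 and O10, beside its methyl group and hydrogen, and it is drawn as a stereocentre. C8 is a ring carbonyl carbon with O3 as its oxygen.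

The two levels differ in how the energy is computed, not in the structures: the geometries are those of B3LYP-D3(BJ)/def2-SVP; electronic energies in the gas phase are used throughout; a reaction energy is the difference between the separate, relaxed molecules of the two sides. At M06-2X/def2-TZVP this step's reaction energy is -33.2 kcal/mol; at ωB97M-V/def2-TZVP it is -31.0 kcal/mol: a shift of +2.2 kcal/mol. Over 473 counted steps of this class, the median shift is +1.9 kcal/mol and eight of ten fall between +1.2 kcal/mol and +2.5 kcal/mol; this step is among those counted and lies inside that span. With a further step of this class in hand, the class's rule gives that step's reaction energy at ωB97M-V/def2-TZVP as the one at M06-2X/def2-TZVP plus 1.9 kcal/mol, give or take 0.7 kcal/mol, that span's farthest reach from its median; the margin is on the shift between the two levels alone, not on how accurate either level is. For this step the rule yields -33.2 kcal/mol plus 1.9 kcal/mol, that is -31.3 kcal/mol, against -31.0 kcal/mol at ωB97M-V/def2-TZVP, 0.3 kcal/mol away, inside the margin.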